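In `Clc1ccc([C@@H:2]2[CH:9]=[CH:1][CH2:7][N:3]=[N:6]2)cc1>>Clc1ccc(/[CH:2]=[CH:9]/[CH:1]=[CH2:7])cc1.[N:3]#[N:6]` the drawing places a para-chlorophenyl group on C2, a ring carbon that also bears one hydrogen and is a stereocentre. C7, the other ring carbon bound to nitrogen, is a methylene group with two hydrogens. The step drawn here, read from left to right, is a retro-Diels-Alder loss of dinitrogen from a 3,6-dihydropyridazine to a diene.

The reactant is a six-membered ring of four carbons and two nitrogens, with its atoms in the sequence C2, C9, C1, C7, N3, N6. It holds two double bonds, C9-C1 between carbons and N3-N6 between nitrogens, separated by the saturated carbon C2 on one side and by the saturated carbon C7 on the other. C9 and C1 each bear one hydrogen, and N3 and N6 bear none. The chlorine stands para to the point where C2 is attached, and the bonds of that aryl ring stand outside the changes.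

Two bonds break, both between carbon and nitrogen: C2-N6 at the carbon with the aryl group and C7-N3 at the methylene carbon. N3-N6 rises to a triple bond. In the four-carbon chain, C2-C9 rises to a double bond, C1-C7 rises to a double bond and C9-C1 drops to a single bond. The step transfers no hydrogen from one atom to another.

New in the diene `[CH2:7]=[CH:1]/[CH:9]=[CH:2]/c1ccc(Cl)cc1` is an open chain with a trans double bond drawn at C2-C9, the aryl group and one hydrogen on C2, and a methylene end at C7; the stereocentre at C2 is gone. The other product is dinitrogen, `N#N`.

Counted from the reactant at its lowest located minimum; in this class one molecule passes through the saddle point; all at B3LYP-D3(BJ)/def2-SVP, geometries and harmonic frequencies too, as an ideal gas at 298.15 K and 1 atm. From electronic to Gibbs free energy a barrier adds three changes: zero-point energy, thermal enthalpy, and entropy times minus the temperature. The barrier goes from 5.9 kcal/mol in electronic energy to 4.0 kcal/mol in free energy: by -1.9 kcal/mol. By itself the entropy term is -0.3 kcal/mol: on one molecule's way to the saddle point, translation and nearly all rotation stay as they were. Four in five of 337 counted reactions of the class show a correction from -2.3 kcal/mol to -1.3 kcal/mol, median -1.9 kcal/mol; here it lies inside that range. A margin of 0.6 kcal/mol around the electronic barrier less 1.9 kcal/mol took in at least four in five of these reactions: keep it for a further reaction. Here: 5.9 kcal/mol less 1.9 kcal/mol leaves 4.0 kcal/mol, against 4.0 kcal/mol computed: 0.0 kcal/mol apart, inside the margin.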